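`C=C(C(=O)N1CCN(c2ncnc3c2c[c:7]([Cl:4])[c:2](-[c:5]2[cH:3]ccc[c:9]2[F:8])[cH:6]3)CC1)C(F)(F)F`

A: The moving part is the bond C5-C2, which joins a fluorine-bearing benzene ring to a fused system of a pyrimidine ring and a benzene ring.

B: Here is the whole molecule: `C=C(C(=O)N1CCN(c2ncnc3c2c[c:7]([Cl:4])[c:2](-[c:5]2[cH:3]ccc[c:9]2[F:8])[cH:6]3)CC1)C(F)(F)F`. A piperazine ring hangs from the pyrimidine half and carries an amide, with a trifluoromethyl-substituted alkene at its far end.

A: What kind of step is this?

B: The step is a rotation about the bond linking two aromatic rings, by way of the flat form.

A: Which atoms flank the bond?

B: Around C5-C2, C9 bears a fluorine, C3 bears a hydrogen, C7 bears a chlorine and C6 bears a hydrogen.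

A: Where do the numbers come from?

B: The origin of the coordinates and energies is OrbMol v2, a neural network potential.

A: And what did the forecast say, working from the drawing alone?

B: The forecaster looked at the groups flanking the ring bond and judged the flat form named here the kinder of the possible arrangements, as it kept the large chlorine Cl4 away from the fluorine F8. Even so, the forecaster expected Cl4 pressing on H3 to dominate the barrier, lifting it well above the cost of flattening a bare biaryl. F8 against H6 was thought to add only a small penalty, softened by attraction between the fluorine and a hydrogen polarised by the electron-poor fused ring. Regained conjugation between the rings was taken to help a little, and the bonds were pictured splaying outward while C5-C2 stretched. The piperazine and acrylamide portion was dismissed as a bystander. At the start, the forecaster pictured the rings turned well away from coplanarity, with the chlorine and fluorine on opposite faces.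

A: What did the calculation find at the saddle point?

B: At the transition state C9 faces C6 and C3 faces C7. The twist about C5-C2 is about 60° before the turn, 2° in the transition state and about 65° after the turn.

A: The forecast of 57° for the twist at the start was about 3° too narrow.

B: The torsion angle C9-C5-C2-C7 is 178° in the transition structure.

A: Which contacts stand out on each edge?

B: Where C9 passes C6, the nearest approach is F8···H6 at 1.92 Å. On the edge where C3 faces C7, the closest contact at the transition state is H3···Cl4 at 2.23 Å.

A: What happens to the ring bond itself?

B: At the saddle point C5-C2 comes to 1.51 Å; it is 1.49 Å before the turn and 1.49 Å after the turn. The angle C9-C5-C2 is 121° before the turn, 124° at the transition state and 121° after the turn. The potential was trained to match ωB97M-V in def2-TZVPD.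

A: How much does the turn cost?

B: Numbers mean gas-phase electronic energy, measured from the starting form. The turn costs a barrier of 11.6 kcal/mol. The path was followed from one starting conformer.

A: On the barrier the forecaster named 7.5 kcal/mol, which is 4.1 kcal/mol too low.

B: End minus start comes to 0.2 kcal/mol, and the two count as level.

A: The passage with C9 facing C7 was not computed.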